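The forecaster thought at first sight that the formamide would hand both ends of its carbon-hydrogen bond to the other molecule: the hydrogen to the far end of a vinyl group and the carbon to a ring carbon.

Partner A is `N[CH:5]=O`, which bears H5 and C5, and partner B is `[H]/N=[C:7]1\O[CH:6]1[CH:1]=[CH2:4]`, which bears C1, C4, C6 and C7. In partner A, C5 carries H5, an amino group and the carbonyl oxygen. In partner B, a three-membered ring holds C6, C7 and an oxygen atom; C7 also bears the imine nitrogen, and C6 bears the vinyl group made of C1 and C4. Two bonds form, C7-C5 and C4-H5, and two break, C5-H5 and C7-C6. The oxygen stays bonded to both C6 and C7, so the ring opens into a chain.

What should this cost? The forecaster reasoned that a hydrogen on a carbon bearing both a carbonyl and an amino group would be strongly bound. It reasoned that cutting C5-H5 without polar assistance should be the main expense of the step. C7 should be electrophilic and an easy site for the new bond. Opening the ring should then pay back part of the cost once C7-C5 began to form. The forecaster inferred a barrier typical of thermal hydrogen transfers from aldehyde-like carbons, reduced somewhat by that ring opening.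

What should the saddle point look like? The vinyl group would take up the hydrogen at its remote end and spread the electronic change over a large cycle. The forecaster pictured a fairly open arrangement of the reacting atoms. C5-H5 should be clearly stretched there, and C7-C5 should still be long. The forecaster concluded that the transition state would be central.

How high is the climb? Energies are given in electronic energy at ωB97M-V/def2-TZVP//B3LYP-D3(BJ)/def2-SVP in the gas phase, unless something else is named, and a barrier is counted from the separated molecules. The first account goes through distortion and interaction: the 28.8 kcal/mol of electronic energy to distort partner A, the 49.7 kcal/mol of electronic energy to distort partner B and the electronic interaction energy of -22.2 kcal/mol between them add up to the barrier of 56.3 kcal/mol in electronic energy above the separated molecules at B3LYP-D3(BJ)/def2-SVP in the gas phase. At this level, the guess that cutting C5-H5 would be the main expense does not hold: partner B costs more to distort than partner A. The climb comes out as a 67.3 kcal/mol barrier in electronic energy above the separated molecules at ωB97M-V/def2-TZVP//B3LYP-D3(BJ)/def2-SVP in the gas phase. The blind forecast of 39.0 kcal/mol for the barrier in electronic energy above the separated molecules at ωB97M-V/def2-TZVP//B3LYP-D3(BJ)/def2-SVP in the gas phase came out 28.3 kcal/mol too low.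

How long are the changing bonds at the saddle point? Start with the carbon-carbon contact that forms, C7-C5. The path ends with C7-C5 at 1.53 Å at the product end of the path, and the optimised saddle point has C7-C5 at 2.13 Å at the transition state. The forecast of 2.20 Å for C7-C5 came out 0.07 Å too long, which counts as a hit.

The next bond to ask about is C5-H5, the one that breaks. The path opens with C5-H5 at 1.12 Å at the reactant end of the path, and the saddle point has C5-H5 at 1.40 Å at the transition state. The forecast of 1.40 Å for C5-H5 came out exactly right, which counts as a hit.

What of the two other bonds? C5-H5 at the transition state, 1.40 Å, is longer than C4-H5, 1.31 Å. The ring bond appears with C7-C6 at 1.44 Å at the reactant end of the path and C7-C6 at 1.66 Å at the transition state.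

What moves along the imaginary mode? The saddle point has a single imaginary frequency of 1211i cm-1. Of the stretching of the four forming and breaking bonds in the imaginary mode, C5-H5 makes up 49%, and of the stretching of the four forming and breaking bonds in the imaginary mode, C4-H5 makes up 46%. Of the stretching of the four forming and breaking bonds in the imaginary mode, C7-C5 makes up 3%, and of the stretching of the four forming and breaking bonds in the imaginary mode, C7-C6 makes up 2%.

Does charge pass between the partners? By bond order is meant the Wiberg bond order in the IAO basis, by charge the IAO charge, at B3LYP-D3(BJ)/def2-SVP. Partner A has given up 0.11 e of charge at the transition state, and partner B has taken up 0.11 e of charge at the transition state. For the frontier orbitals, the gap from the HOMO of partner B to the LUMO of partner A at B3LYP-D3(BJ)/def2-SVP, 8.3 eV, is larger than the gap from the HOMO of partner A to the LUMO of partner B at B3LYP-D3(BJ)/def2-SVP, 6.0 eV. At the receiving vinyl end, the path opens with a charge of -0.23 e on C4 at the reactant end of the path, and the saddle point has a charge of -0.32 e on C4 at the transition state.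

How far has each bond come at the saddle point? The bond order of C4-H5 at the transition state, 0.49, is larger than that of C7-C5, 0.32, and the bond order of C7-C6 at the transition state, 0.63, is larger than that of C5-H5, 0.39. C5-H5 has covered 56% of the way to its product bond order at the transition state, and C4-H5 has covered 52% of the way to its product bond order. C7-C5 has covered 35% of the way to its product bond order, and C7-C6 has covered 36% of the way to its product bond order. The four forming and breaking bonds have made 45% of their change in bond order on average. The blind forecast that the transition state would be central holds: the saddle point is central.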